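`C/[CH:8]=[C:4](N)\[C:9](N)=[CH:3]\N`

One new sigma bond has to be made: C3-C8 forms between the two ends of the four-carbon chain C8, C4, C9, C3. The open-chain reactant `C/[CH:8]=[C:4](N)\[C:9](N)=[CH:3]\N` carries a methyl group on C8, an amino group on C3, and one amino group each on the inner carbons C4 and C9. In the drawn structures C4-C8 drops to a single bond, C9-C3 drops to a single bond, and C9-C4 rises to a double bond. The product `C[CH:8]1[CH:3](N)[C:9](N)=[C:4]1N` is a cyclobutene in which C8 and C3 have become saturated carbons, each still holding its substituent. No atom leaves and none arrives, so the step is an isomerisation. At the saddle point the reacting atoms C8, C4, C9 and C3 form a ring of four atoms.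

The saddle point and the minima on both sides of it were optimised at B3LYP-D3(BJ)/def2-SVP, and every other level is a single point on those geometries. Two questions are open. How high is the barrier to ring closure? By how much does that number move when the level is changed? For what comes next, energies are given in electronic energy at B3LYP-D3(BJ)/def2-SVP in the gas phase, unless something else is named, and a barrier is counted from the minimum at the reactant end of the path.

At the level of the geometries the calculation gives a 32.9 kcal/mol barrier in electronic energy above the minimum at the reactant end of the path at B3LYP-D3(BJ)/def2-SVP in the gas phase. For the energy balance of the step it gives a reaction energy in electronic energy between the minima at the two ends of the path at B3LYP-D3(BJ)/def2-SVP in the gas phase that comes to 8.2 kcal/mol. What happens when the dispersion term is taken away? The calculation then gives a 33.3 kcal/mol barrier in electronic energy above the minimum at the reactant end of the path at B3LYP/def2-SVP//B3LYP-D3(BJ)/def2-SVP in the gas phase. Put as a shift, at B3LYP-D3(BJ)/def2-SVP, in electronic energy, the D3(BJ) dispersion term moves the barrier, counted from the minimum at the reactant end of the path, by 0.4 kcal/mol, which counts as about the same. For the energy balance of the step the calculation then gives a reaction energy in electronic energy between the minima at the two ends of the path at B3LYP/def2-SVP//B3LYP-D3(BJ)/def2-SVP in the gas phase that comes to 8.1 kcal/mol.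

The next level in the series gives a 36.0 kcal/mol barrier in electronic energy above the minimum at the reactant end of the path at M06-2X/def2-TZVP//B3LYP-D3(BJ)/def2-SVP in the gas phase. Against the level of the geometries, in electronic energy in the gas phase, the change from B3LYP-D3(BJ)/def2-SVP to M06-2X/def2-TZVP//B3LYP-D3(BJ)/def2-SVP raises the barrier, counted from the minimum at the reactant end of the path, by 3.1 kcal/mol. For ring closure it yields a reaction energy in electronic energy between the minima at the two ends of the path at M06-2X/def2-TZVP//B3LYP-D3(BJ)/def2-SVP in the gas phase that comes to 7.1 kcal/mol.

The remaining level gives a 34.4 kcal/mol barrier in electronic energy above the minimum at the reactant end of the path at ωB97M-V/def2-TZVP//B3LYP-D3(BJ)/def2-SVP in the gas phase. Here, in electronic energy in the gas phase, the change from B3LYP-D3(BJ)/def2-SVP to ωB97M-V/def2-TZVP//B3LYP-D3(BJ)/def2-SVP raises the barrier, counted from the minimum at the reactant end of the path, by 1.5 kcal/mol. The energy balance of the isomerisation is then a reaction energy in electronic energy between the minima at the two ends of the path at ωB97M-V/def2-TZVP//B3LYP-D3(BJ)/def2-SVP in the gas phase that comes to 5.0 kcal/mol.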